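`C/[CH:1]=[S+:3]/[O-:4].CO[C:7]#[CH:9]`

The ring of atoms in which the bonds change has five members: C1, S3 and O4 from one molecule, C7 and C9 from the other. One molecule is `C/[CH:1]=[S+:3]/[O-:4]`, thioacetaldehyde oxidised at sulfur. C1 carries a hydrogen and a methyl group and is doubly bonded to S3. S3 has a formal positive charge, O4 a formal negative charge, and as drawn the methyl group on C1 stands trans to O4 across the carbon-sulfur double bond. The other molecule is `CO[C:7]#[CH:9]`, methoxyacetylene. C7 and C9 are the two carbons of its triple bond: C7 carries the methoxy group through that group's oxygen, and C9 is the terminal carbon with its hydrogen.

Now what happens, all in the same step. C1-C9 forms, joining the carbon end of the sulfur unit to the hydrogen-bearing alkyne carbon. O4-C7 forms, joining the oxygen end to the methoxy-bearing carbon. C1-S3 drops to a single bond, and C9-C7 goes from a triple bond to a double bond.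

The product is `CO[C:7]1=[CH:9][C@H:1](C)[S:3][O:4]1`, a neutral five-membered ring. Reading around it: C7, C9, C1, S3, O4, and back to C7. The formal charges on S3 and O4 are gone. The methoxy group stays on C7, which is now a ring carbon bonded to O4 and doubly bonded to C9. C9 keeps its hydrogen. C1 keeps its hydrogen and its methyl group, is bonded to C9 and S3, and is a stereocentre, drawn with one configuration. S3 is bonded only to C1 and O4.

A card of this reaction's class is counted over 44 reactions that we have computed ourselves, each with a path that joins its two ends; each is, as drawn, a 1,3-dipolar cycloaddition of a sulfine (a thiocarbonyl oxide) to an alkyne; all of them are computed here along the path that bonds the substituted carbon of the alkyne to the oxygen end of the dipole, and vary in the group trans to the oxygen on the thiocarbonyl S-oxide's hydrogen-bearing carbon and in the group on the triple bond. At ωB97M-V/def2-TZVP//B3LYP-D3(BJ)/def2-SVP in the gas phase, all energies are electronic; a barrier counts from the separated molecules. On the card the middle eight tenths of the barriers run from 15.9 kcal/mol to 20.4 kcal/mol, around a median of 17.9 kcal/mol. How far such an estimate carries, the members show: left out in turn and given the median of the others, they are missed by 1.3 kcal/mol on the mean; for 75% of them the estimate lies within two kcal/mol. Left out in its turn, this reaction is given 18.0 kcal/mol. The barrier from the calculation itself is 17.1 kcal/mol. Against the card's middle eight tenths this barrier lies inside the span. At 0.9 kcal/mol too high, the estimate's miss is about as large as the card's mean error of 1.3 kcal/mol. At the saddle point, C1-C9: between 2.06 Å and 2.24 Å in eight of ten of the card's reactions, 2.10 Å by the card's estimate, 1.98 Å in the calculation; O4-C7: between 2.13 Å and 2.42 Å in eight of ten of the card's reactions, 2.35 Å by the card's estimate, 3.17 Å in the calculation. By how far its bonds have changed, this is an early transition state.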